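Start with the drawing, and look at which groups sit on or next to the reacting atoms: `C[C:5](C)([OH:4])[CH2:6][O:3]N>>C[C:5](C)([O:3]N)[CH2:6][OH:4]`. The bonds that change in this step: two carbon-oxygen bonds form and two carbon-oxygen bonds break; the members of its class, steps that start from one molecule, drawn from two public data sets and recomputed here, share this pattern. Of a structure only the changing bonds, and which of them have an atom in common, decide on membership; 9 non-hydrogen atoms is the largest member's size.

What do you have on the left? A chain of two carbons, C5 and C6, bonded to each other, and each of them holds one oxygen of the step. C5 is a tertiary carbon: it carries two methyl groups and the hydroxyl group of O4, and it bears no hydrogen. Its neighbour C6 is a methylene carbon with two hydrogens, and it holds O3. And what sits on the two oxygens? O4 carries a hydrogen, and O3 carries an amino group, with the nitrogen bonded directly to O3.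

Now, which bonds change? C5-O4 breaks and C6-O3 breaks. C5-O3 forms and C6-O4 forms. At the saddle point, C5, C6, O3 and O4 form a ring of four atoms. And what is new in the product? C5 now bears O3 with its amino group, and C6 now bears the hydroxyl group of O4.

Both barriers count from the minimum at the reactant end of the path, at B3LYP-D3(BJ)/def2-SVP in the gas phase, with geometries and harmonic frequencies of that level; in this class one molecule passes through the saddle point. The zero-point energy is the vibrational energy left at absolute zero; the saddle point's share less the starting point's is added to the electronic barrier. For this step the calculation gives 79.6 kcal/mol in electronic energy and 76.2 kcal/mol with zero-point energy: its correction is -3.4 kcal/mol. Four in five of 127 counted steps of the class show a correction from -4.2 kcal/mol to -2.8 kcal/mol, median -3.4 kcal/mol; this step's correction lies inside that range. An estimate for a further step of the class: its electronic barrier with 3.4 kcal/mol taken off, give or take 0.8 kcal/mol; at least four counted steps in five bear that out. Here: 76.2 kcal/mol with the median correction, 76.2 kcal/mol by the calculation: 0.0 kcal/mol apart, inside the margin.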